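A: Two drawings to set side by side: `[H]/[N:7]=[C:12](/[C:8](N)=[N:6]/N)[NH:10]C>>C[NH:10][N:6](N)[C:8](N)=[C:12]=[NH:7]` as the first reaction and `C/[C:13]([CH:1]=O)=[C:5](\N)O>>C[CH:13]1[C:1](=O)[C:5]1(N)O` as the second reaction.

B: When the methylamino group moves from carbon to nitrogen in the first reaction, and a formyl hydrogen moves while a three-membered ring closes in the second, which of the two has the higher barrier in electronic energy, and how close do they come in free energy?

A: Take the first reaction. Its reactant is an open chain of eight heavy atoms, three carbons and five nitrogens, and C12 and C8 are the two carbons at its centre. C12 is bonded to three neighbours: the imine nitrogen N7 with its one hydrogen, the methylamino nitrogen N10, and C8. With N7 and N10 on it, C12 is the centre of an amidine unit. C8 bears an amino group and a double bond to N6, and N6 bears an amino group of its own.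

B: Put the methylamino group at N10 on the move and say where it lands.

A: It lands on N6. N10-N6 forms and N10-C12 breaks, one bond of each kind, and N10 keeps its methyl group and its hydrogen throughout. N6 then holds three single bonds, to C8, to N10 and to its amino nitrogen. Three nitrogens now stand in a row with N6 in the middle, and that chain is new.

B: Now the carbon end: C8-N6 and C8-C12.

A: C8-N6 drops to a single bond. C8-C12 rises to a double bond. C12 then holds two double bonds, one to C8 and one to N7, and nothing else. The chain of C8, C12 and N7 is a ketenimine, with the amino group and N6 on C8 and a hydrogen on N7.

B: C12-N7 is drawn double on both sides of the arrow.

A: It is, and N7 keeps its hydrogen. The drawing counts two double bonds on the left and two on the right, though they are a different pair. Nine bonds to hydrogen stand on each side: three on the methyl carbon, one on N10, one on N7 and two on each amino group. Every hydrogen stays on the atom that carries it. At the saddle point N10, C12, C8 and N6 form a ring of four atoms, and C12-N7, one of the bonds that change, lies outside that ring.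

B: Turn to the second reaction and start at the formyl group on C13.

A: Its reactant is also an open chain, with seven heavy atoms: four carbons, two oxygens and one nitrogen. C13 bears a methyl group and the formyl carbon C1, and a double bond joins C13 to C5. C5 bears an amino group and a hydroxyl group. C1 bears the carbonyl oxygen and the formyl hydrogen H1.

B: Follow H1 away from C1.

A: C1-H1 breaks and C13-H1 forms, which puts H1 on the neighbouring carbon. In the same step C5-C1 forms, and C5-C13 drops to a single bond. That makes two bonds formed and one broken. C1, C13 and C5 now stand in a three-membered ring, and the product is a cyclopropanone. C1 is its carbonyl carbon, C13 bears the methyl group and the former H1, and C5 bears the amino and hydroxyl groups.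

B: The carbonyl group at C1 is drawn on both sides of the arrow.

A: Yes, and it is the one double bond left on the right, against two on the left; the ring is what is new. Seven bonds to hydrogen stand on each side: three on the methyl carbon, two on the amino group, one on the hydroxyl group and the one to H1. At the saddle point C1, H1, C13 and C5, all the reacting atoms, form a ring of four atoms.

B: Lay the two side by side, the methyl group in each included.

A: Both are rearrangements of one molecule: every atom on the left of the arrow stands on the right. Both reactants are open chains with two double bonds, and both carry a methyl group and amino groups that no changing bond touches. Both saddle points hold a ring of four atoms. The differences are plain on the drawings. The first reaction has nitrogen at three of its five named atoms and no oxygen anywhere. The second has carbon at three of its four named atoms, hydrogen at the fourth, and two oxygens in the molecule. In the first reaction a whole methylamino group travels between two heavy atoms; in the second a single hydrogen travels between two carbons while a carbon-carbon bond closes. The first reaction ends as an open chain with two adjacent double bonds, the second as a ring of three carbons. For the pair, in the second reaction a hydrogen is among the atoms whose bonds form or break, in the first reaction none is; both start from one molecule and end as one; the two are paired because their electronic barriers lie within 5.0 kcal/mol, their heavy atoms within three, they share no molecule and are not of one class. The level is ωB97M-V/def2-TZVP on geometries from B3LYP-D3(BJ)/def2-SVP in the gas phase throughout; each barrier is counted from the minimum at the reactant end of the path. A frequency calculation at B3LYP-D3(BJ)/def2-SVP gives the zero-point and thermal terms; the temperature is 298.15 K. The first reaction's barrier in kcal/mol: electronic energy 96.1; with zero-point energy 93.6; enthalpy 93.4; free energy (harmonic, 1 atm) 94.1; free energy (low modes after Grimme, 1 M) 94.0. For the second reaction, in kcal/mol: 99.3 in electronic energy, 95.0 with zero-point energy, 95.1 as an enthalpy, 94.7 as a free energy (harmonic, 1 atm), 94.8 as a free energy (low modes after Grimme, 1 M).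

B: The methylamino group and the formyl hydrogen each stay within their own molecule: one species stands on the left of each arrow, one on the right.

A: A move of the standard state from 1 atm to 1 M changes neither free-energy barrier: one species goes in and one saddle point comes out in each reaction. What is left of the last step once the standard state is set aside, -0.1 in the first reaction and +0.1 kcal/mol in the second, is the low modes' treatment after Grimme. In electronic energy the second reaction's barrier is the higher by 3.2 kcal/mol; in free energy (low modes after Grimme, 1 M) the two lie within 1.0 kcal/mol of each other: the gap has closed to within that mark. Step by step, the first reaction's barrier less the second's changes by +1.8 with zero-point energy, by -0.3 on the way to enthalpy, by +1.1 on the way to free energy and by -0.2 kcal/mol in the last step: together +2.4 kcal/mol, from -3.2 kcal/mol in electronic energy to -0.8 kcal/mol in free energy (low modes after Grimme, 1 M); a plus raises the first reaction's barrier against the second's. No other step moves the gap as far as zero-point energy does; in 74 of every 100 pairs of this kind (a hydrogen at the changing bonds in one reaction alone; both from one molecule to one) drawn as this one is, computed alike, in which one step leads at all, the same step leads. Zero-point energy shifts the second reaction's barrier by -4.3 and the first reaction's by -2.5 kcal/mol; 1.8 kcal/mol lies between the two steps, and the lower one is the second reaction's.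

B: C1-H1 is the bond from the formyl carbon to its hydrogen in the reactant of the second reaction as drawn, right beside the carbonyl group on C1.

A: Above 2,500 cm-1 the first reaction has nine modes in the reactant and nine at the saddle point, the second seven and six; in both the first count equals the number of bonds to hydrogen atoms; C1-H1, the one bond to hydrogen that breaks in the second reaction, stands beside one such mode that is missing at its saddle point; the first reaction has no bond to hydrogen that breaks and keeps every such mode. For the hydrogens of both drawings and for everything else, the first reaction's zero-point step has 0.0 from the modes above 2,500 cm-1 and -2.5 kcal/mol from all other modes together, the second's -4.1 and -0.2 kcal/mol: the part of the modes above 2,500 cm-1 is the lower in the second reaction, by 4.1 kcal/mol. With a formyl hydrogen travelling in the one drawing and a methylamino group in the other, in this pair, as in 79 of 100 of its kind, the lower zero-point step is that of the reaction with a hydrogen among the atoms whose bonds form or break; here every pair of the kind is counted, whichever step leads, and only the two zero-point steps are compared. The modes above 2,500 cm-1 are the stretches of the bonds to hydrogen; in the second reaction the hydrogen whose bond breaks has no such stretch at the saddle point, and that stretch's zero-point energy comes off the barrier; all other modes together take back 2.3 kcal/mol of the 4.1 kcal/mol that the modes above 2,500 cm-1 put between the two zero-point steps.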